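`CC[S@H+:4][Si-:3](c1ccncc1)c1ccncc1`

Exam question: in the step drawn below, which bonds change, between which atoms, and what stands at those atoms on each side? An ethyl group sits on S4, and two pyridine rings sit on Si3, each joined through the ring carbon opposite its nitrogen: `CC[S@H+:4][Si-:3](c1ccncc1)c1ccncc1>>CC[S:4][SiH:3](c1ccncc1)c1ccncc1`. The step drawn here, read from left to right, is a shift of a hydrogen from sulfur to silicon in the Lewis adduct of a silylene with a single thiol molecule, the second half of the insertion into the S-H bond, computed in the gas phase. The molecule on the left is that adduct, the silylene bound through Si3 to the sulfur of ethanethiol. S4 bears a formal positive charge and Si3 a formal negative charge, and the molecule as a whole is neutral. H4 stands on S4 on this side of the arrow. The molecule on the right is a neutral silane that carries an ethylsulfanyl group, and no atom in it bears a formal charge. One bond is new on the product side, Si3-H4. One bond is gone, S4-H4. H4 is the one atom that changes its partner, and its new partner is the direct neighbour of its old one. Both sides of the arrow hold the same atoms in a single molecule. Counted from the drawing, S4 has three bonds on the left and two on the right, while Si3 has three bonds on the left and four on the right. A reaction energy here is the product side's energy less the reactant side's, taken between the reactant and the product, each at its lowest located minimum; a single level serves throughout, B3LYP-D3(BJ)/def2-SVP in the gas phase, for geometries and harmonic frequencies too; throughout this class one molecule becomes another. This step's reaction energy: -45.1 kcal/mol in electronic energy, -44.8 kcal/mol with zero-point energy; the correction is +0.3 kcal/mol. Every vibration keeps some energy even at absolute zero, its zero-point energy, and the correction is the change of that energy; as many molecules leave as entered, and what changes is how stiff the vibrations are. For the 17,607 computed steps of whatever class in which one molecule becomes another, the largest with 26 non-hydrogen atoms, 0.0 kcal/mol is the median correction, and from -0.9 kcal/mol to +1.9 kcal/mol lie four in five; for a step whose class is not counted, that gives the rule by the count of molecules: the electronic reaction energy as it stands, margin 1.9 kcal/mol. Counting this class alone, 141 steps give a median correction of +0.8 kcal/mol, four in five between +0.7 kcal/mol and +1.0 kcal/mol; this step's own correction lies under that range. For a further step of the class: add 0.8 kcal/mol to its electronic reaction energy to obtain the one with zero-point energy; margin 0.2 kcal/mol, that range's farthest reach from its median, which covers at least four in five of the counted steps; what the margin covers is the correction's spread, not the error of a reaction energy. Here the rule by the count of molecules leaves -45.1 kcal/mol as it stands, and the calculation gives -44.8 kcal/mol: a gap of 0.3 kcal/mol, inside that rule's margin of 1.9 kcal/mol. By the class's rule the estimate is -45.1 kcal/mol plus 0.8 kcal/mol, or -44.3 kcal/mol: a gap of 0.5 kcal/mol to the computed -44.8 kcal/mol, outside that rule's margin of 0.2 kcal/mol; on this step the rule by the count of molecules is the closer of the two.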